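Notes on this one, structures first. In `N#CC[N:9]=[N+:1]=[N-:6].C1COC(C[C:2]#[CH:8])O1>>N#CC[n:9]1[n:1][n:6][cH:8][c:2]1CC1OCCO1`, the left-hand molecule has N9 bonded to a methylene group that carries the cyano group, N1 in the middle of the nitrogen chain with its formal plus charge, and N6 at the free end with its formal minus charge. In the other molecule, C8 is the end of the triple bond and carries a hydrogen, while C2 carries a methylene group leading to a five-membered ring with two oxygens. On the right side N9 is bonded to C2 and N6 is bonded to C8, so two bonds form: N9-C2 and N6-C8. The product has a new five-membered ring of three nitrogens and two carbons. The cyano group and the ring with two oxygens stay as drawn.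

The step drawn here, read from left to right, is a 1,3-dipolar cycloaddition of an azide to an alkyne.

The saddle point and the minima on both sides were optimised at B3LYP-D3(BJ)/def2-SVP in gas phase. Every other level below is a single point on those structures. What is open: how high is the barrier at the geometry's own level, how far does that number differ at the other levels, and what does the reaction energy read at each of them?

For these notes, energies are given in electronic energy at B3LYP-D3(BJ)/def2-SVP in the gas phase and a barrier is counted from the separated molecules, unless something else is named. The geometry's own level has a barrier of 9.1 kcal/mol at B3LYP-D3(BJ)/def2-SVP in the gas phase, in electronic energy, above the separated molecules. The step as drawn comes with a -80.1 kcal/mol reaction energy at B3LYP-D3(BJ)/def2-SVP in the gas phase, in electronic energy, between the separate, relaxed molecules of the two sides.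

Now the same functional with another basis set: what does B3LYP-D3(BJ)/def2-TZVP give? This single point brings a barrier of 14.3 kcal/mol at B3LYP-D3(BJ)/def2-TZVP//B3LYP-D3(BJ)/def2-SVP in the gas phase, in electronic energy, above the separated molecules. Going from B3LYP-D3(BJ)/def2-SVP to B3LYP-D3(BJ)/def2-TZVP//B3LYP-D3(BJ)/def2-SVP, in electronic energy in the gas phase, raises the barrier, counted from the separated molecules, by 5.2 kcal/mol. For the whole step it has a -70.3 kcal/mol reaction energy at B3LYP-D3(BJ)/def2-TZVP//B3LYP-D3(BJ)/def2-SVP in the gas phase, in electronic energy, between the separate, relaxed molecules of the two sides.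

Next, a different functional on that basis set: what about PBE0-D3(BJ)/def2-TZVP? Here the calculation has a barrier of 13.9 kcal/mol at PBE0-D3(BJ)/def2-TZVP//B3LYP-D3(BJ)/def2-SVP in the gas phase, in electronic energy, above the separated molecules. Going from B3LYP-D3(BJ)/def2-SVP to PBE0-D3(BJ)/def2-TZVP//B3LYP-D3(BJ)/def2-SVP, in electronic energy in the gas phase, raises the barrier, counted from the separated molecules, by 4.8 kcal/mol. The whole step stands at a -80.7 kcal/mol reaction energy at PBE0-D3(BJ)/def2-TZVP//B3LYP-D3(BJ)/def2-SVP in the gas phase, in electronic energy, between the separate, relaxed molecules of the two sides.

Then another functional with two basis sets: what do M06-2X/6-31G(d) and M06-2X/6-311+G(d,p) give, one after the other? The first of the two comes out with a barrier of 13.7 kcal/mol at M06-2X/6-31G(d)//B3LYP-D3(BJ)/def2-SVP in the gas phase, in electronic energy, above the separated molecules. Going from B3LYP-D3(BJ)/def2-SVP to M06-2X/6-31G(d)//B3LYP-D3(BJ)/def2-SVP, in electronic energy in the gas phase, raises the barrier, counted from the separated molecules, by 4.6 kcal/mol. Its entry for the whole step is a -84.5 kcal/mol reaction energy at M06-2X/6-31G(d)//B3LYP-D3(BJ)/def2-SVP in the gas phase, in electronic energy, between the separate, relaxed molecules of the two sides.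

The second of the two comes out with a barrier of 15.9 kcal/mol at M06-2X/6-311+G(d,p)//B3LYP-D3(BJ)/def2-SVP in the gas phase, in electronic energy, above the separated molecules. Going from B3LYP-D3(BJ)/def2-SVP to M06-2X/6-311+G(d,p)//B3LYP-D3(BJ)/def2-SVP, in electronic energy in the gas phase, raises the barrier, counted from the separated molecules, by 6.8 kcal/mol. Its entry for the whole step is a -78.4 kcal/mol reaction energy at M06-2X/6-311+G(d,p)//B3LYP-D3(BJ)/def2-SVP in the gas phase, in electronic energy, between the separate, relaxed molecules of the two sides.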